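Exam question: follow this step from its reactant end to its product end, and state where the transition state lies and how the two bonds that form and break are ordered along the path.

The step as drawn is `FC(F)(F)[C:3](=[NH:7])[O:4][CH2:8]/[CH:9]=[CH:6]/F>>FC(F)(F)[C:3]([NH:7][C@H:6](F)[CH:9]=[CH2:8])=[O:4]`. As drawn, from left to right, this step is a [3,3]-sigmatropic rearrangement of an allylic imidate to an amide (the Overman type).

Answer. At the reactant end stands `FC(F)(F)[C:3](=[NH:7])[O:4][CH2:8]/[CH:9]=[CH:6]/F`. C3 carries the trifluoromethyl group, a double bond to N7 and a single bond to O4. O4 is joined to the methylene carbon C8, C8 to C9, and C9 by a double bond to C6, which bears the fluorine. N7 carries one hydrogen and has no bond to C6.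

At the product end stands `FC(F)(F)[C:3]([NH:7][C@H:6](F)[CH:9]=[CH2:8])=[O:4]`. There N7 is joined to both C3 and C6, C3 has a double bond to O4, and C8 and C9 share a terminal double bond. C6 carries fluorine, hydrogen, N7 and C9, so it is a stereocentre.

Reading the two drawings side by side, N7-C6 forms and O4-C8 breaks. C3-O4 rises to a double bond, and C8-C9 rises to a double bond. N7-C3 drops to a single bond, and C9-C6 drops to a single bond. The trifluoromethyl group stands on C3 on both sides.

Throughout, unless something else is named, an energy here is an electronic energy at B3LYP-D3(BJ)/def2-SVP in the gas phase and a barrier is counted from the minimum at the reactant end of the path. For the changing bonds, bond orders are Wiberg bond orders in the IAO basis and charges are IAO charges.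

The atoms to watch on the path are N7 with C6, and O4 with C8. 25% of the way along the stretch of the path in which the bonds change, the electronic energy at B3LYP-D3(BJ)/def2-SVP in the gas phase lies 28.7 kcal/mol above the minimum at the reactant end of the path; N7-C6 measures 2.32 Å (bond order 0.14), O4-C8 measures 1.80 Å (0.58).

Where does the transition state lie? The transition state is reached at 41% of the stretch of the path in which the bonds change. At that saddle point the reacting atoms form a ring of six atoms, a chair.

How high does the transition state stand? The calculation finds a barrier that comes to 31.4 kcal/mol above the minimum at the reactant end of the path, in electronic energy at B3LYP-D3(BJ)/def2-SVP in the gas phase. Beside it stands a barrier that comes to 35.8 kcal/mol above the minimum at the reactant end of the path, in electronic energy at ωB97M-V/def2-TZVP//B3LYP-D3(BJ)/def2-SVP in the gas phase.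

How far have N7-C6 and O4-C8 come at the transition state? At the transition state the two forming and breaking bonds stand, on average, at 44% of their change in bond order; under 40% counts as early and over 60% as late, so it is central; the per cent of the stretch measures something else, the place on the way.

Do N7-C6 and O4-C8 change together or one after the other? Along the path N7-C6 lags behind O4-C8.

The same atoms, N7 with C6 and O4 with C8, are the ones to read at the far end of the stretch. 98% of the way along the stretch of the path in which the bonds change, the electronic energy at B3LYP-D3(BJ)/def2-SVP in the gas phase lies 4.3 kcal/mol above the minimum at the reactant end of the path; N7-C6 measures 1.53 Å (bond order 0.91), O4-C8 measures 2.47 Å (0.03).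

The path goes on beyond the point at 98% of that stretch: the energy there is still 22.2 kcal/mol above the minimum at the product end of the path. The step has a -17.9 kcal/mol reaction energy between the minima at the two ends of the path, in electronic energy at B3LYP-D3(BJ)/def2-SVP in the gas phase.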